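How high is the barrier of `FC(F)(F)/[CH:9]=[CH:4]/[CH:2]=[CH2:8].C/[CH:3]=[CH:5]/C=O>>C[C@@H:3]1[C@@H:9](C(F)(F)F)[CH:4]=[CH:2][CH2:8][C@H:5]1C=O`, how long are the two new bonds at its transition state, and how far along the path does that transition state stand?

On first sight of the structures the forecaster reasoned that the trifluoromethyl group on C9 would pull electron density out of the four-carbon chain. It thought that this chain would then be a weaker donor toward the carbon-carbon double bond next to the aldehyde group. The methyl group on C3 should weaken the electronic match further. That methyl group should also stand in the way at the very carbon that must bond to C9. The forecaster concluded that the barrier would sit noticeably above that of an unsubstituted chain with a plain partner.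

For the lengths, the forecaster expected C9-C3 to be the longer of the two bonds, since it would have to form past the trifluoromethyl and methyl groups. C8-C5 should be the shorter, with the unsubstituted end meeting the carbon that bears the aldehyde group, and the forecaster mistakenly took the polarization of that group to favour bonding there, though it makes C3, not C5, the electrophilic end of that double bond. The electronic push was thought to be weak. With so weak a push, the transition state should lie about midway between reactants and product.

As drawn, from left to right, this step is a Diels-Alder reaction.

Partner A is `[CH2:8]=[CH:2]/[CH:4]=[CH:9]/C(F)(F)F`, which bears C2, C4, C8 and C9, and partner B is `C/[CH:3]=[CH:5]/C=O`, which bears C3 and C5. Read off the drawing, partner A has its double bonds between C9 and C4 and between C2 and C8, with the trifluoromethyl group on C9 and a methylene end at C8. Partner B has its double bond between C3 and C5, with a methyl group on C3 and the formyl group on C5. In the product, C8-C5 and C9-C3 are the two new bonds, and they close a six-membered ring. C2-C4 rises to a double bond. C8-C2, C4-C9 and C5-C3 each drop to a single bond. The path in question is endo, with the formyl group s-cis to the C5-C3 double bond, and at its transition state the reacting atoms form a ring of six atoms.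

The height of the barrier is the opening part of the answer. Unless something else is named, an energy here is an electronic energy at ωB97M-V/def2-TZVP on geometries from B3LYP-D3(BJ)/def2-SVP in the gas phase and a barrier is counted from the separated molecules. The frontier orbitals of the two molecules offer a gap of 5.4 eV from the HOMO of partner A to the LUMO of partner B at B3LYP-D3(BJ)/def2-SVP. The opposite pairing has a gap of 5.2 eV from the HOMO of partner B to the LUMO of partner A at B3LYP-D3(BJ)/def2-SVP. Reaching the saddle point means deforming both molecules, and the electronic distortion energy of partner A at B3LYP-D3(BJ)/def2-SVP in the gas phase, 22.2 kcal/mol, is larger than that of partner B, 13.0 kcal/mol. The 22.2 kcal/mol of electronic energy to distort partner A, the 13.0 kcal/mol of electronic energy to distort partner B and the electronic interaction energy of -22.1 kcal/mol between them add up to the barrier of 13.1 kcal/mol in electronic energy above the separated molecules at B3LYP-D3(BJ)/def2-SVP in the gas phase. The step itself has a 20.8 kcal/mol barrier above the separated molecules, in electronic energy at ωB97M-V/def2-TZVP//B3LYP-D3(BJ)/def2-SVP in the gas phase. The blind forecast of 24.0 kcal/mol for the barrier in electronic energy above the separated molecules at ωB97M-V/def2-TZVP//B3LYP-D3(BJ)/def2-SVP in the gas phase turned out 3.2 kcal/mol too high. The complete step comes with a -41.8 kcal/mol reaction energy between the separate, relaxed molecules of the two sides, in electronic energy at ωB97M-V/def2-TZVP//B3LYP-D3(BJ)/def2-SVP in the gas phase.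

Now the geometry of the saddle point, starting at the methylene end of the chain. The optimised structure has C8-C5 measuring 2.36 Å at the transition state. The forecast of 2.22 Å for C8-C5 turned out 0.14 Å too short, which counts as a hit.

At the other end of the forming ring stands C9-C3 measuring 2.17 Å. The forecast of 2.33 Å for C9-C3 turned out 0.16 Å too long. The guess that C9-C3 would be the longer forming bond does not hold: it is the shorter. The finished bonds are C8-C5 measuring 1.53 Å at the product end of the path and C9-C3 measuring 1.55 Å.

The last part of the question concerns position on the path, and for that the bond orders and charges are needed. The bond orders are of Wiberg's kind, in the IAO basis and the charges are IAO charges, at B3LYP-D3(BJ)/def2-SVP. The bond order of C9-C3 at the transition state, 0.41, is larger than that of C8-C5, 0.29. Within the chain of partner A the saddle point has C2-C4 with a bond order of 1.39 at the transition state, C8-C2 with a bond order of 1.52 and C4-C9 with a bond order of 1.43. Partner B contributes C5-C3 with a bond order of 1.41. Charge moves between the molecules as well: partner A has given up 0.05 e of charge at the transition state, and partner B has taken up 0.05 e of charge at the transition state. The two new bonds show a synchronicity of 0.81 at the transition state. Along the path the bonds change in one stage.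

How far along, then, does this saddle point stand? C8-C5 has covered 29% of the way to its product bond order at the transition state, and C9-C3 has covered 42% of the way to its product bond order. The two forming bonds have made 36% of their change in bond order on average. The blind forecast that the transition state would be central does not hold: this is an early transition state.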